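Question: which bonds change in the step `C[O:5][CH2:4][C@H:9](N)[N:6](C)N>>C[O:5][C@H:9](N)[CH2:4][N:6](C)N`, and where does its barrier stand among the steps of its class?

C4-N6 and C9-O5 have to form, and C4-O5 and C9-N6 have to break. In this step, as in every member of its class, a carbon-nitrogen bond forms, a carbon-oxygen bond forms, a carbon-nitrogen bond breaks and a carbon-oxygen bond breaks; the members are steps that start from one molecule, all from two public data sets and recomputed here. Membership goes by the changing bonds and by which of them share an atom, not by what else the molecule bears; the largest member has 10 non-hydrogen atoms.

The reactant is an open chain with no ring, built on two neighbouring carbons, C4 and C9. C4 is a methylene carbon that carries the methoxy oxygen O5, whose other bond goes to a methyl group. C9 is the stereocentre as drawn: it carries one hydrogen, a primary amino group and the nitrogen N6, which gives it two nitrogen neighbours. N6 is a tertiary nitrogen with three bonds, to C9, to a methyl group and to the nitrogen of a terminal amino group, and this end of the molecule is a substituted hydrazine. At the saddle point the reacting atoms C4, O5, C9 and N6 form a ring of four atoms. The product has C4-N6 and C9-O5 as its new bonds: C4 is now a methylene carbon bearing N6, and C9 bears the methoxy oxygen O5, the primary amino group and one hydrogen.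

Gas phase, electronic energies, barriers from the minimum at the reactant end of the path; the geometries come from B3LYP-D3(BJ)/def2-SVP. The barrier of this step: 88.0 kcal/mol at M06-2X/def2-TZVP; 85.4 kcal/mol at ωB97M-V/def2-TZVP; the move, -2.6 kcal/mol. In its class, 107 steps computed alike, the same change comes to -2.1 kcal/mol in the median and to between -3.6 kcal/mol and -0.8 kcal/mol in eight of ten: this step lies inside that span. Take the barrier at M06-2X/def2-TZVP of a next step computed alike and add the median of its class; the barrier at ωB97M-V/def2-TZVP should lie within 1.5 kcal/mol of that: it held in eight of ten or more of these steps. This step's own two misses: 2.6 kcal/mol with nothing added, 0.5 kcal/mol with the median added (85.9 kcal/mol against 85.4 kcal/mol); the second is within the allowance. This step is itself among the 107 steps counted.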